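`[H]/N=[C:8](\O[CH:2]=[C:1](C)C)[NH2:3]`

The ring of atoms in which the bonds change has four members at the saddle point of this step, C8, C2, C1 and N3: `[H]/N=[C:8](\O[CH:2]=[C:1](C)C)[NH2:3]>>[H]/N=[C:8]1\O[CH:2]1[C:1](C)(C)[NH2:3]`. A carbon-carbon bond forms, a carbon-nitrogen bond forms, a carbon-nitrogen bond breaks and a carbon-carbon double bond becomes a single bond: this pattern the step shares with the other members of its class, steps that start from one molecule, all from two public data sets, all recomputed at one level. The class takes in which changing bonds share an atom and leaves out all else in a structure; in size the members go up to 10 non-hydrogen atoms. The reactant `[H]/N=[C:8](/[NH2:3])O[CH:2]=[C:1](C)C` is an open-chain isourea with an alkenyl group on oxygen. Its carbon C8 bears three heteroatoms: N3 as an amino group, an imine nitrogen with its hydrogen, and the oxygen that links it to C2. C2 carries one hydrogen and is joined by a double bond to C1, and C1 carries two methyl groups and no hydrogen. Reactant and product are isomers, with one molecule on each side of the arrow. Between the labelled atoms, C8-C2 forms and C1-N3 forms; C8-N3 breaks, and C1-C2 drops to a single bond. New in the product `[H]/N=[C:8]1\O[CH:2]1[C:1](C)(C)[NH2:3]` is a three-membered ring of C8, C2 and the oxygen. In this drawn molecule, C8 bears the imine nitrogen outside the ring, C2 bears its hydrogen and C1 as a substituent, and C1 is a saturated carbon bearing the amino nitrogen N3 and two methyl groups. One level throughout, B3LYP-D3(BJ)/def2-SVP, gas phase, geometries and harmonic frequencies included; in this class one molecule passes through the saddle point; each barrier is taken from the minimum at the reactant end of the path. The zero-point energy is the vibrational energy left at absolute zero; the saddle point's share less the starting point's is added to the electronic barrier. This step has an electronic barrier of 82.6 kcal/mol; with zero-point energy it stands at 80.6 kcal/mol: a correction of -2.0 kcal/mol. 180 steps of the class are counted: their median correction is -2.0 kcal/mol, and four of five run from -3.8 kcal/mol to -1.2 kcal/mol; this step's correction lies inside that range. For a further step of the class: its electronic barrier less 2.0 kcal/mol, margin 1.8 kcal/mol: enough in at least four of five counted steps. 82.6 kcal/mol less 2.0 kcal/mol leaves 80.6 kcal/mol; computed: 80.6 kcal/mol; the gap, 0.0 kcal/mol, lies inside the margin.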